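I begin with the drawing, `FC(F)(F)/[CH:8]=[CH:3]/[CH2:9][B:5]1OCCO1>>FC(F)(F)[C@H:8]([CH:3]=[CH2:9])[B:5]1OCCO1`. C8 carries the trifluoromethyl group and one hydrogen. C3 carries one hydrogen and stands between C8 and C9. C9 is a methylene carbon, and B5 sits on it. B5 also carries two oxygen atoms, both part of its ring. Now the changes. B5-C8 forms. B5-C9 breaks. C3-C8 drops to a single bond. C9-C3 rises to a double bond.

As drawn, from left to right, this step is a 1,3-borotropic shift of an allylboron compound.

I set down what the forecaster made of these structures. The forecaster pictured one saddle with B5 partly bonded to both C9 and C8, and it concluded that the path would run in a single stage. The forecaster reasoned that the two oxygens would donate into the empty orbital on boron and damp its pull on the alkene. The forecaster reasoned that the trifluoromethyl group would draw density from C8 and weaken the forming B5-C8 bond. It concluded that both effects would push the barrier up. The forecaster judged the step to be uphill, since an internal alkene would become a terminal one and boron would land next to the trifluoromethyl group. It expected a late transition state, with the old B5-C9 bond largely gone while the new B5-C8 bond would still be incomplete. The forecaster expected B5-C9 to lead along the path, since the breaking bond would loosen before the forming one consolidated.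

Now I turn to the calculation, and I fix my terms. Unless something else is named, an energy here is an electronic energy at B3LYP-D3(BJ)/def2-SVP in the gas phase, and a barrier is counted from the minimum at the reactant end of the path. Charges are IAO charges and bond orders are Wiberg bond orders in the IAO basis.

I look at B5 and its bonds to C8 and C9. At 26% of the stretch of the path in which the bonds change the electronic energy at B3LYP-D3(BJ)/def2-SVP in the gas phase is 28.6 kcal/mol above the minimum at the reactant end of the path, with B5-C8 at 2.28 Å (bond order 0.15), B5-C9 at 1.61 Å (0.84).

Where does the transition state lie? The transition state comes at 54% of the stretch of the path in which the bonds change. The blind forecast that the transition state would be late does not hold: judged by how far the bond changes have come at the transition state, 51% on average (under 40% early, over 60% late), the transition state is central; the per cent of the stretch says where it lies on the way, which is another measure.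

And how do B5-C9 and B5-C8 stand against each other there? B5-C9 and B5-C8 are about equally far along at the transition state. B5-C8 reaches half of its change at 54% of the stretch of the path in which the bonds change, and B5-C9 reaches half of its change at 53% of that stretch. The blind forecast that B5-C9 would change before B5-C8 along the path stays open: the calculation does not settle it.

How high is the saddle? The climb comes out as a barrier of 41.6 kcal/mol in electronic energy above the minimum at the reactant end of the path at ωB97M-V/def2-TZVP//B3LYP-D3(BJ)/def2-SVP in the gas phase. Beside it stands a barrier of 42.1 kcal/mol in electronic energy above the minimum at the reactant end of the path at B3LYP-D3(BJ)/def2-SVP in the gas phase. The blind forecast of 37.0 kcal/mol for the barrier in electronic energy above the minimum at the reactant end of the path at B3LYP-D3(BJ)/def2-SVP in the gas phase lies 5.1 kcal/mol under the calculated value.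

How many stages does the path have? The blind forecast that the path would run in one stage holds: the path runs in one stage.

Then I go on to B5 and its bonds to C8 and C9 once more. At 100% of the stretch of the path in which the bonds change the electronic energy at B3LYP-D3(BJ)/def2-SVP in the gas phase is 19.5 kcal/mol above the minimum at the reactant end of the path, with B5-C8 at 1.57 Å (bond order 0.87), B5-C9 at 2.50 Å (0.08). The point at 100% of that stretch is not the path's end: its energy stands 18.8 kcal/mol above the minimum at the product end of the path. Next comes a reaction energy in electronic energy between the minima at the two ends of the path at B3LYP-D3(BJ)/def2-SVP in the gas phase that comes to 0.7 kcal/mol.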